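`COC(=O)[C:2]1=[C:6](c2ccccc2)[CH2:8][S:9](=O)(=O)[CH2:5]1`

A: Start at the ring double bond: C2 bears the methyl ester group and C6 bears the phenyl group.

B: And what stands next to those two carbons?

A: C2 is also bonded to the methylene carbon C5, and C6 to the methylene carbon C8. Both methylene carbons are bonded to S9, the sulfur, which carries two oxygens.

B: What ring does that make?

A: The ring has five members: C2, C6, C8, S9 and C5. Its one double bond is the one between C2 and C6.

B: Where does it go?

A: The reaction as drawn is `COC(=O)[C:2]1=[C:6](c2ccccc2)[CH2:8][S:9](=O)(=O)[CH2:5]1>>COC(=O)[C:2]([C:6](c1ccccc1)=[CH2:8])=[CH2:5].O=[S:9]=O`.

B: Does the sulfur come out with both of its oxygens?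

A: Yes, S9 departs as sulfur dioxide and keeps both oxygens. C8-S9 breaks and C5-S9 breaks in the same step.

B: What becomes of the carbons left behind?

A: They form an open chain of four carbons, running C5, C2, C6, C8. C8-C6 rises to a double bond, C2-C5 rises to a double bond, and C6-C2 drops to a single bond.

B: Which structure is that?

A: It is a diene with methylene ends at C5 and C8. Each of those two carbons keeps its two hydrogens.

B: Do the ester and phenyl groups change any bond?

A: As drawn, neither does. The ester group stays on C2 and the phenyl group stays on C6.

B: Let me count, then. Two bonds break, both at S9, and three carbon-carbon bonds change their order.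

A: No structure was relaxed in a solvent: each number there rests on single points at the gas-phase geometries and is set against the gas phase; energies are electronic, at B3LYP-D3(BJ)/def2-SVP, the barrier counted from the minimum at the reactant end of the path; 0.5 kcal/mol or less counts as about the same.

B: For this step the calculation finds a barrier of 19.8 kcal/mol in the gas phase.

A: For acetonitrile, the conductor-like model raises the barrier by 2.2 kcal/mol; SMD raises it by 2.4 kcal/mol.

B: For toluene, the conductor-like model raises the barrier by 1.3 kcal/mol; SMD raises it by 1.5 kcal/mol.

A: In the conductor-like model the barrier comes out 0.9 kcal/mol higher in acetonitrile than in toluene.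

B: By charge is meant the IAO charge.

A: The labelled atoms are C2, C5, C6, C8 and S9 as drawn: C8-S9 and C5-S9 break, C8-C6 and C2-C5 rise to double bonds, and C6-C2 drops to a single bond.

B: The labelled atoms bear 0.71 e less charge, whatever its sign, at the transition state than at the reactant end of the path.

A: Of every 100 steps computed alike whose labelled atoms bear over 0.10 e less charge, signs aside, at the transition state, acetonitrile in the conductor-like model lowers the barrier in 31, leaves it about the same in 36 and raises it in 33: this step is one of the 33 with the higher barrier; in SMD acetonitrile raises this step's barrier. B3LYP-D3(BJ)/def2-SVP puts this step's gas-phase barrier too low: on the same geometries ωB97M-V/def2-TZVP gives 33.5 kcal/mol.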